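Question: for the addition of `C=C` to `ClC1=CC=CC1`, how does the computed barrier of one and the same saddle point differ among the levels of theory applied to it?

Answer. The bonds come from the labelled reaction `Cl[C:4]1=[CH:2][CH:6]=[CH:5]C1.[CH2:9]=[CH2:8]>>Cl[C@@:4]12C[C@@H:5]([CH:6]=[CH:2]1)[CH2:8][CH2:9]2`. C4-C9 forms and C5-C8 forms; these are the two new single bonds that tie the ends of the ethene unit to the ends of the diene unit of the ring. Within the ring of `Cl[C:4]1=[CH:2][CH:6]=[CH:5]C1`, C4-C2 drops to a single bond and C6-C5 drops to a single bond, while C2-C6 rises to a double bond. In `[CH2:9]=[CH2:8]`, C9-C8 drops to a single bond. C4 is the carbon that bears the chlorine, and in the product `Cl[C@@:4]12C[C@@H:5]([CH:6]=[CH:2]1)[CH2:8][CH2:9]2` it is a bridgehead; C5 is the other bridgehead. At the saddle point the reacting atoms C4, C2, C6, C5, C8 and C9 form a ring of six atoms.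

The saddle point and the minima on both sides were optimised at B3LYP-D3(BJ)/def2-SVP in the gas phase; every other level enters as a single point on those structures. As a convention for what comes next, unless something else is named, an energy here is an electronic energy at B3LYP-D3(BJ)/def2-SVP in the gas phase, and a barrier is counted from the separated molecules.

What is open: which way does each of the other levels shift the barrier, and by how much? What does the dispersion term contribute at the geometry's own level? How high is the barrier at each level?

The shifts come before the barriers, and the order of levels is that of their names. With the other basis set and the dispersion term kept, set against B3LYP-D3(BJ)/def2-SVP, B3LYP-D3(BJ)/6-31G(d)//B3LYP-D3(BJ)/def2-SVP moves the barrier, counted from the separated molecules, by 0.6 kcal/mol, which counts as about the same, both in electronic energy in the gas phase. With that same basis set and the plain form of the method, set against B3LYP-D3(BJ)/def2-SVP, B3LYP/6-31G(d)//B3LYP-D3(BJ)/def2-SVP raises the barrier, counted from the separated molecules, by 7.3 kcal/mol, both in electronic energy in the gas phase. As for the dispersion term itself, at B3LYP-D3(BJ)/def2-SVP, in electronic energy, the D3(BJ) dispersion term lowers the barrier, counted from the separated molecules, by 7.9 kcal/mol. Next in the order, set against B3LYP-D3(BJ)/def2-SVP, M06-2X/def2-TZVP//B3LYP-D3(BJ)/def2-SVP raises the barrier, counted from the separated molecules, by 4.4 kcal/mol, both in electronic energy in the gas phase. For the remaining level, set against B3LYP-D3(BJ)/def2-SVP, ωB97X-D/def2-SVP//B3LYP-D3(BJ)/def2-SVP raises the barrier, counted from the separated molecules, by 4.0 kcal/mol, both in electronic energy in the gas phase.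

Now the barriers themselves. The reference value is a barrier in electronic energy above the separated molecules at B3LYP-D3(BJ)/def2-SVP in the gas phase that comes to 12.8 kcal/mol. The single points then yield a barrier in electronic energy above the separated molecules at B3LYP-D3(BJ)/6-31G(d)//B3LYP-D3(BJ)/def2-SVP in the gas phase that comes to 12.2 kcal/mol. The next entry is a barrier in electronic energy above the separated molecules at B3LYP/6-31G(d)//B3LYP-D3(BJ)/def2-SVP in the gas phase that comes to 20.1 kcal/mol. With the dispersion term left out on the geometry's own basis set, the calculation has a barrier in electronic energy above the separated molecules at B3LYP/def2-SVP//B3LYP-D3(BJ)/def2-SVP in the gas phase that comes to 20.7 kcal/mol. The two other methods complete the set: one finds a barrier in electronic energy above the separated molecules at M06-2X/def2-TZVP//B3LYP-D3(BJ)/def2-SVP in the gas phase that comes to 17.2 kcal/mol, and beside it a barrier in electronic energy above the separated molecules at ωB97X-D/def2-SVP//B3LYP-D3(BJ)/def2-SVP in the gas phase that comes to 16.8 kcal/mol.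

The reaction energies stand apart, in the same order of levels. The starting value is a -30.9 kcal/mol reaction energy in electronic energy between the separate, relaxed molecules of the two sides at B3LYP-D3(BJ)/def2-SVP in the gas phase. Then come a -32.6 kcal/mol reaction energy in electronic energy between the separate, relaxed molecules of the two sides at B3LYP-D3(BJ)/6-31G(d)//B3LYP-D3(BJ)/def2-SVP in the gas phase and a -25.7 kcal/mol reaction energy in electronic energy between the separate, relaxed molecules of the two sides at B3LYP/6-31G(d)//B3LYP-D3(BJ)/def2-SVP in the gas phase. The calculation also has a -24.0 kcal/mol reaction energy in electronic energy between the separate, relaxed molecules of the two sides at B3LYP/def2-SVP//B3LYP-D3(BJ)/def2-SVP in the gas phase. The list closes with a -30.5 kcal/mol reaction energy in electronic energy between the separate, relaxed molecules of the two sides at M06-2X/def2-TZVP//B3LYP-D3(BJ)/def2-SVP in the gas phase and a -37.1 kcal/mol reaction energy in electronic energy between the separate, relaxed molecules of the two sides at ωB97X-D/def2-SVP//B3LYP-D3(BJ)/def2-SVP in the gas phase.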